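Let us start with what sits around the sulfur in `O=[N+]([O-])[C@@H:7]1[CH:6]=[CH:3][CH2:9][S:4]1(=O)=O`. The ring in this molecule has five members: four carbons and one sulfur. S4 carries two oxygens, each drawn with a double bond, and it has two ring neighbours. What are they? On one side stands C7, which bears one hydrogen and the nitro group, drawn with a plus charge on nitrogen and a minus charge on one oxygen. On the other side stands C9, a methylene carbon with two hydrogens. The remaining ring atoms, C6 and C3, bear one hydrogen each and share the ring's double bond, with C6 next to C7 and C3 next to C9. C7 is also a stereocentre as drawn.

Now look across the arrow. What comes out? The products are `[CH2:9]=[CH:3]/[CH:6]=[CH:7]/[N+](=O)[O-]`, a diene with the nitro group on C7, and `O=S=O`, sulfur dioxide. The four carbons now form an open chain in the order C7, C6, C3, C9, and the stereocentre at C7 is gone.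

Which bonds have to change for that? The ring opens at sulfur on both sides: two bonds break, C7-S4 and C9-S4. You will find no new bond to a new partner here. Inside the carbon chain, C7-C6 rises to a double bond, C3-C9 rises to a double bond, and C6-C3 drops to a single bond.

That leaves you with three questions to carry along the path. Where does the transition state lie? How high is the barrier? And do C7-S4 and C9-S4 break together or one after the other?

Two remarks before we set off. What follows is electronic energy at B3LYP-D3(BJ)/def2-SVP in the gas phase wherever nothing else is named, with each barrier counted from the minimum at the reactant end of the path. Also, by bond order is meant the Wiberg bond order in the IAO basis, by charge the IAO charge.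

Put your eye on the two bonds to S4, the ones that have to go, and on the energy beside them. In the calculation, at 24% of the stretch of the path in which the bonds change the electronic energy at B3LYP-D3(BJ)/def2-SVP in the gas phase is 9.7 kcal/mol above the minimum at the reactant end of the path, with C7-S4 at 2.03 Å (bond order 0.56), C9-S4 at 1.88 Å (0.71).

Now go on to the saddle point and look at those same two bonds again. At 54% of that stretch the energy is 17.3 kcal/mol, with C7-S4 at 2.38 Å (bond order 0.29), C9-S4 at 2.21 Å (0.41).

Where does that put the transition state? The transition state lies at 54% of the stretch of the path in which the bonds change, and judged by how far the bond changes have come, the transition state is central.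

How high is the pass, then? The calculation has a barrier in electronic energy above the minimum at the reactant end of the path at B3LYP-D3(BJ)/def2-SVP in the gas phase that comes to 17.3 kcal/mol. Right beside it belongs a barrier in electronic energy above the minimum at the reactant end of the path at ωB97M-V/def2-TZVP//B3LYP-D3(BJ)/def2-SVP in the gas phase that comes to 30.7 kcal/mol.

That leaves the two bonds to sulfur. Do they go together or one after the other? In the calculation, C7-S4 reaches half of its change at 50% of the stretch of the path in which the bonds change, and C9-S4 reaches half of its change at 56% of that stretch.

And what about the profile as a whole, from the ring to the diene and sulfur dioxide? Here, the path has a single stage.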